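`C[C:5](=[C:1]=O)[CH2:2][C:4](=O)O`

Let us put the opening step on the board and name its bonds: in step 1 C4-C1 forms and C2-C4 breaks. The molecule we begin with is `CC(=C=O)CC(=O)O`, and with its labels written in it is `C[C:5](=[C:1]=O)[CH2:2][C:4](=O)O`. We take the labelled carbons one at a time. C5 carries a methyl group, a double bond to C1 and a single bond to the methylene carbon C2. C1 is the middle carbon of a ketene unit, doubly bonded to C5 on one side and to an oxygen on the other. C2 holds the carboxylic acid group by its carbon, C4. The methyl group on C5, the oxygen on C1 and the two oxygens on C4 carry no label, and their bonds are drawn alike on both sides of this step.

What that leaves behind is `C=C(C)C(=O)C(=O)O`, with labels `C[C:5]([C:1](=O)[C:4](=O)O)=[CH2:2]`. Set the two drawings side by side: in the reactant C4 is bonded to C2, in the product it is bonded to C1. In the product C1 has a single bond to C5, a single bond to C4 and its double bond to oxygen, a ketone carbon bonded directly to the acid carbon. In the product C2 is a terminal methylene, without the acid group. In the drawings of this step C2-C5 rises to a double bond and C5-C1 drops to a single bond. The ketene unit is gone, and an alkene with a methyl group and a keto acid chain on C5 stands in its place. Neither drawing of this step holds a ring.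

The third picture is the saddle point. There the reacting atoms, C1, C5, C2 and C4, form a ring of four atoms. How long are the two bonds to C4 there, and how much bonding does each hold? We fix our terms for that: the charges are IAO charges and the bond orders are of Wiberg's kind, in the IAO basis, at B3LYP-D3(BJ)/def2-SVP on the data set's geometries. The optimised saddle point has C4-C1 at 2.07 Å and C2-C4 at 2.09 Å at the saddle point of step 1. For these two bonds we get a bond order of 0.35 for C4-C1 and a bond order of 0.42 for C2-C4. The other two bonds of that ring come out with a bond order of 1.33 for C2-C5 and a bond order of 1.39 for C5-C1.

We are about to carry labels over to the next drawing, and we owe ourselves a word on what they are worth. Our convention, and no finding, settles which of several like atoms carries a label into the next step; apart from that an atom keeps its label through the whole chain.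

Now the second step: in step 2 C4-C5 and C1-C2 form and C4-C1 breaks. In its reactant C4 is bonded to C1, and C5 and C2 share the double bond. Its product is `CC1(C(=O)O)CC1=O`, with labels `C[C:5]1([C:4](=O)O)[C:1](=O)[CH2:2]1`. In that product C4 is bonded to C5, and C1 is bonded to C2. The acid group has a new seat on the neighbouring carbon, and a ring has closed: C5, C1 and C2 make a three-membered ring, with the ketone oxygen on C1. C5 is a quaternary carbon there, holding the methyl group, the acid carbon C4 and its two ring partners. C2 is a ring methylene. In the drawings of this step C5-C2 drops to a single bond.

Here too the reacting atoms, C4, C5, C2 and C1, form a ring of four atoms at the saddle point. Three distances are in question now: how long is each? The calculation finds C4-C5 at 2.21 Å and C1-C2 at 1.66 Å and C4-C1 at 1.86 Å at the saddle point of step 2. As bond orders we read a bond order of 0.25 for C4-C5, a bond order of 0.70 for C1-C2 and a bond order of 0.45 for C4-C1. The fourth bond of the ring has a bond order of 1.14 for C5-C2.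

What has changed between the two ends of this chain of steps? From the first structure to the last, by the labels: C4-C5 and C1-C2 are there at the end and were not at the start; C2-C4 was there at the start and is not at the end; C4-C1 forms and breaks again on the way. And does each saddle point in fact belong to the two sides that we have drawn beside it?

How high does this road stand as a whole, read across its three structures and two saddle points? All energies here are electronic energies, without zero-point or thermal corrections, at B3LYP-D3/TZVP in the gas phase; a barrier counts from the molecule before its step, optimised on its own. Energies: the RGD1 data set's own, at B3LYP-D3/TZVP; bond orders and charges: ours, at B3LYP-D3(BJ)/def2-SVP on its geometries; the set tied each saddle point to its reaction by a trained classifier and reports no path followed from any of them at a DFT level. This chain is our joining of separate entries of the data set: one entry's product is the next entry's reactant, and its energies in the two entries agree within 0.05 kcal/mol. Whether a molecule would take this road is not something that the numbers say. In kcal/mol, with the starting molecule at zero: step 1 climbs by 72.7 to 72.7 and ends at 3.1; step 2 climbs by 88.4 to 91.5 and ends at 17.8. On the two ways of sizing up such a profile: the largest barrier is step 2's, 88.4 kcal/mol; the largest rise, 91.5 kcal/mol, runs from the starting molecule to step 2's saddle point; both end at that saddle point: judged by electronic energy, no step of this chain is called the slowest. Seen from the molecule in the middle, the way on from the product of step 1, 88.4 kcal/mol to get over step 2's saddle point, is higher than the way back, 69.5 kcal/mol to get over step 1's. For the height of that saddle point, the product of step 1 lies 3.1 kcal/mol above the starting molecule; step 2's barrier is 88.4 kcal/mol; so its saddle point lies 91.5 kcal/mol above the starting molecule. As for the three-membered ring product, this chain ends 17.8 kcal/mol above the starting molecule. Taking the chain of steps whole, from the starting molecule to the saddle point of step 2 this chain rises by 91.5 kcal/mol: the largest rise from any of its points to a later saddle point. And for the top of the profile, the highest point of this chain is the saddle point of step 2, 91.5 kcal/mol above the starting molecule.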